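Start with what you can read off the drawing: `C[C:5](C)(/[CH:2]=[CH:7]/Br)[O:1][C:4]#[N:6]>>C[C:5](C)=[CH:2][C@H:7](Br)[N:6]=[C:4]=[O:1]`. What sits on the reacting atoms? C5 carries two methyl groups and O1, and O1 is bonded to C4, the carbon of the cyano group that ends in N6. C2 carries one hydrogen and stands between C5 and C7. C7 carries a bromine atom here. In the second molecule, `C[C:5](C)(/[CH:2]=[CH:7]/c1ccc(C(F)(F)F)cc1)[O:1][C:4]#[N:6]`, that same carbon carries a 4-(trifluoromethyl)phenyl group, and nothing else differs. You can see that the change sits directly on an atom that gains a bond. N6-C7 forms, O1-C5 breaks, C2-C7 drops to a single bond, C4-N6 drops to a double bond, and C5-C2 and O1-C4 each rise to a double bond. At the transition state of each member, the reacting atoms form a ring of six atoms.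

What would you expect from these structures alone? The forecaster pictured positive charge spread over C5, C2 and C7. It reasoned that a group on C7 able to delocalize that charge would lower the barrier. The aryl ring should do this well through its pi system, and bromine should do it poorly. The forecaster thought the trifluoromethyl group would blunt the donation. It judged that the conjugation given up by the aryl member would push the other way by a smaller amount. The forecaster expected the 4-(trifluoromethyl)phenyl member to have the lower barrier, and it guessed a size for the gap.

Unless something else is named, an energy here is an electronic energy at ωB97M-V/def2-TZVP on geometries from B3LYP-D3(BJ)/def2-SVP in the gas phase and a barrier is counted from the minimum at the reactant end of the path. On the direction of the effect, the blind forecast that the 4-(trifluoromethyl)phenyl member would have the lower barrier holds: the barrier in electronic energy above the minimum at the reactant end of the path at ωB97M-V/def2-TZVP//B3LYP-D3(BJ)/def2-SVP in the gas phase for the 4-(trifluoromethyl)phenyl member, 15.3 kcal/mol, is lower than that for the bromo member, 17.8 kcal/mol. The blind forecast of 2.0 kcal/mol for the gap by which the 4-(trifluoromethyl)phenyl member would lie below the other, both barriers taken in electronic energy above the minimum at the reactant end of the path at ωB97M-V/def2-TZVP//B3LYP-D3(BJ)/def2-SVP in the gas phase, came out 0.5 kcal/mol too small, which counts as a hit. What does the change do to the barrier? The barrier in electronic energy above the minimum at the reactant end of the path at ωB97M-V/def2-TZVP//B3LYP-D3(BJ)/def2-SVP in the gas phase of the 4-(trifluoromethyl)phenyl member lies 2.5 kcal/mol below that of the bromo member.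

Now look inside each transition state. Bond orders are Wiberg bond orders in the IAO basis and charges are IAO charges, at B3LYP-D3(BJ)/def2-SVP. The group sits on C7. The bond to ask about next is N6-C7, set beside O1-C5 in each member. At the transition state of the bromo member, O1-C5 is further along than N6-C7. At the transition state of the 4-(trifluoromethyl)phenyl member, N6-C7 is less advanced than O1-C5. Where does each transition state sit on its path? The transition state is central in both members. The two members are about the same in the mean share of their change in bond order that the two forming and breaking bonds have made, the charge on N6, the charge on O1, the charge on C5 and the synchronicity, all at the transition state.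

What about C7 itself, the atom that carries the change? The charge on C7 at the transition state of the bromo member, -0.10 e, is more negative than that at the transition state of the 4-(trifluoromethyl)phenyl member, -0.02 e. And where does each path end? The reaction energy in electronic energy between the minima at the two ends of the path at ωB97M-V/def2-TZVP//B3LYP-D3(BJ)/def2-SVP in the gas phase for the 4-(trifluoromethyl)phenyl member, -21.1 kcal/mol, is higher than that for the bromo member, -24.4 kcal/mol.

For the last comparison, take a barrier for the bromo member of 11.7 kcal/mol in electronic energy above the minimum at the reactant end of the path at B3LYP-D3(BJ)/def2-SVP in the gas phase and a barrier for the 4-(trifluoromethyl)phenyl member of 9.2 kcal/mol in electronic energy above the minimum at the reactant end of the path at B3LYP-D3(BJ)/def2-SVP in the gas phase.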